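Let us put the step on the board and read it slowly: `CCC[C:9]1=[C:2](C(F)(F)F)[CH2:4][O:5][C:6](=O)[CH2:3]1>>CCC[C:9]([C:2](C(F)(F)F)=[CH2:4])=[CH2:3].O=[C:6]=[O:5]`.

The forecaster thought of two ring bonds that would have to stretch in one cyclic transition state. As drawn, from left to right, this step is a retro-hetero-Diels-Alder loss of carbon dioxide from a 3,6-dihydro-2-pyranone to a diene. We can trace the six-membered ring as C9, C2, C4, O5, C6, C3, with the double bond between C9 and C2, the trifluoromethyl group on C2, the propyl group on C9 and the carbonyl oxygen on C6. From the drawing we see that C3-C6 and C4-O5 break, that C3-C9 and C2-C4 rise to double bonds, that O5-C6 rises to a double bond, and that C9-C2 drops to a single bond.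

Now we follow the forecaster's reasoning on the two breaking bonds. The forecaster argued that stretching C4-O5 would build positive character at C4 and along the allylic fragment. It reasoned that the withdrawing trifluoromethyl group should resist that build-up, so C4-O5 should lag. The propyl group on C9 was thought to help the C3 side a little. The forecaster concluded that C3-C6 should be the longer of the two bonds at the saddle point. The forecaster reasoned that both ring bonds would have to be largely broken before the new pi systems formed, and it expected the barrier to come from that cost. It argued that the new pi bonds would gain strength only once the ring was nearly open, so a late transition state should result. The forecaster inferred from this a figure for the barrier and a figure for each of the two lengths.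

Let us turn to the calculation, and fix our terms before any energy goes on the board: the level is ωB97M-V/def2-TZVP//B3LYP-D3(BJ)/def2-SVP in the gas phase and the energies are given in electronic energy, unless something else is named; a barrier is counted from the reactant at its lowest located minimum. For the climb to the saddle point we write down a barrier in electronic energy above the reactant at its lowest located minimum at ωB97M-V/def2-TZVP//B3LYP-D3(BJ)/def2-SVP in the gas phase that comes to 44.0 kcal/mol. The blind forecast of 44.0 kcal/mol for the barrier in electronic energy above the reactant at its lowest located minimum at ωB97M-V/def2-TZVP//B3LYP-D3(BJ)/def2-SVP in the gas phase is exactly the calculated value and counts as a hit. Across the whole step the calculation has a reaction energy of 3.1 kcal/mol in electronic energy between the separate, relaxed molecules of the two sides at ωB97M-V/def2-TZVP//B3LYP-D3(BJ)/def2-SVP in the gas phase.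

Next we take the geometry, with the carbon-carbon bond at the top of the board. Here the optimised structures have C3-C6 measuring 1.52 Å at the reactant end of the path and C3-C6 measuring 1.79 Å at the transition state. The forecast of 2.20 Å for C3-C6 is 0.41 Å longer than the calculated value. On the carbon-oxygen side we have C4-O5 measuring 1.43 Å at the reactant end of the path and C4-O5 measuring 2.15 Å at the transition state. The forecast of 2.05 Å for C4-O5 is 0.10 Å shorter than the calculated value and counts as a hit. The forecast that C3-C6 would be the longer of the two bonds at the saddle point does not hold.

How far has each bond come? For that question we need one more definition: by bond order is meant the Wiberg bond order in the IAO basis, by charge the IAO charge, at B3LYP-D3(BJ)/def2-SVP. The two breaking bonds appear as C3-C6 with a bond order of 0.59 at the transition state and C4-O5 with a bond order of 0.29. Around the rest of the ring we can note C3-C9 with a bond order of 1.31, C2-C4 with a bond order of 1.50 and O5-C6 with a bond order of 1.52. The bond between the two substituted ring carbons appears as C9-C2 with a bond order of 1.31. In terms of progress, C3-C6 has made 39% of its change in bond order, and C4-O5 has made 69% of its change in bond order. At the transition state, C4-O5 is further along than C3-C6. The forecast that C4-O5 would lag does not hold. We add to the board a synchronicity of 0.72 at the transition state. On average the two breaking bonds stand at 54% of their change in bond order at the transition state. The blind forecast that the transition state would be late does not hold: the saddle point is central.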